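A single starting structure stands at this fork: `C=[C:6]1[O:7][C:5](=O)[C@@:3]1(C)C(F)(F)F`. It is a four-membered ring of one oxygen and three carbons. C3 carries a methyl group and a trifluoromethyl group, C5 carries the carbonyl oxygen, and C6 carries a methylene end. The ring bonds are C3-C5, C5-O7, O7-C6 and C3-C6. Both paths open the ring by breaking two of these bonds, and what differs between them is the pair.

The loss of carbon dioxide path is drawn as `C=[C:6]1[O:7][C:5](=O)[C@@:3]1(C)C(F)(F)F>>C=[C:6]=[C:3](C)C(F)(F)F.O=[C:5]=[O:7]`. On that path C3-C5 and O7-C6 break, C5-O7 rises to a double bond, and C3-C6 rises to a double bond. The fragments are `C=C=C(C)C(F)(F)F` and `O=C=O`. The loss of a ketene path is drawn as `C=[C:6]1[O:7][C:5](=O)[C@@:3]1(C)C(F)(F)F>>C=[C:6]=[O:7].C[C:3](C(F)(F)F)=[C:5]=O`. Here C3-C6 and C5-O7 break, the very bonds kept on the carbon dioxide path, while C3-C5 rises to a double bond and O7-C6 rises to a double bond. The fragments are `C=[C:6]=[O:7]` and `C[C:3](=[C:5]=O)C(F)(F)F`. All four fragments carry two adjacent double bonds. C3, with its methyl and trifluoromethyl groups, stays with C6 on one path and with C5 on the other.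

The drawings leave several matters open. How far have the breaking bonds stretched at each transition state? Does one bond of a pair run ahead of its partner? Which pair goes at the lower barrier, and by how much? How do the two sets of fragments compare in energy with the ring?

Throughout, by bond order is meant the Wiberg bond order in the IAO basis, at B3LYP-D3(BJ)/def2-SVP.

Take carbon dioxide loss. The optimised structure has lengths of 1.87 Å for C3-C5 and 2.07 Å for O7-C6 at the transition state of the loss of carbon dioxide path, and the two breaking bonds have made 62% of their change in bond order on average. Now take ketene loss. Its optimised structure has lengths of 1.78 Å for C3-C6 and 2.31 Å for C5-O7 at the transition state of the loss of a ketene path, and the two breaking bonds have made 63% of their change in bond order on average.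

How high do these two structures stand? The level is ωB97M-V/def2-TZVP//B3LYP-D3(BJ)/def2-SVP in the gas phase and the energies are given in electronic energy, unless something else is named; a barrier is counted from the reactant at its lowest located minimum. Setting the two paths side by side, going from the loss of a ketene path to the loss of carbon dioxide path lowers the barrier in electronic energy above the reactant at its lowest located minimum at ωB97M-V/def2-TZVP//B3LYP-D3(BJ)/def2-SVP in the gas phase by 2.9 kcal/mol, from 54.6 kcal/mol to 51.7 kcal/mol. The loss of carbon dioxide path is favoured over the loss of a ketene path, of the paths computed.

What sets the two transition states apart? Overall progress is the natural place to begin: the mean share of their change in bond order that the two breaking bonds have made at the transition state of the loss of a ketene path, 63%, and that at the transition state of the loss of carbon dioxide path, 62%, are about the same. Next comes the balance between the two breaking bonds of each pair: the synchronicity at the transition state of the loss of a ketene path, 0.64, is smaller than that at the transition state of the loss of carbon dioxide path, 0.78. Which bond of each pair has moved further? At the transition state of the loss of carbon dioxide path, C3-C5 is less advanced than O7-C6, and at the transition state of the loss of a ketene path, C5-O7 is further along than C3-C6. As for position along the path, the transition state is late in both paths.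

The two sets of fragments remain to be set beside the ring. The reaction energy in electronic energy between the separate, relaxed molecules of the two sides at ωB97M-V/def2-TZVP//B3LYP-D3(BJ)/def2-SVP in the gas phase on the loss of a ketene path, 27.7 kcal/mol, is higher than that on the loss of carbon dioxide path, -0.7 kcal/mol. One further comparison of the barriers completes the case: the barrier in electronic energy above the reactant at its lowest located minimum at B3LYP-D3(BJ)/def2-SVP in the gas phase on the loss of a ketene path, 53.2 kcal/mol, is higher than that on the loss of carbon dioxide path, 48.4 kcal/mol.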